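Take the drawn reaction in front of you: `O(c1[c:6]c(O)c(cc1C(=O)N1CCOCC1)C(C)C)C[CH:4]=[CH2:3]>>C1COCCN1C(=O)c1cc(C(C)C)c(O)[c:6]2[CH2:3][CH:4]COc21`. What sits on or next to the reacting atoms? C6 is a ring carbon that bears the radical and no other substituent. On one side it has the ring carbon with the hydroxyl group, and on the other the ring carbon with the allyl ether oxygen. The allyl group carries the double bond between C4 and C3, and C3 is its terminal methylene end. Further round the ring you find an isopropyl group and an amide group. Which bonds change? C3-C6 forms and C3-C4 becomes single, and the product carries its radical on C4. The step is an attack of an aryl radical on an allyl group that makes a six-membered ring.

What would you expect from the structures alone? The forecaster reasoned that an aryl radical should add to a simple alkene with a very small intrinsic barrier. The short tether was thought to make the approach of C6 to C3 less ideal, and the forecaster assumed that freezing the allyl rotors would add a further cost in free energy. The forecaster argued that the step should release much energy. The forecaster concluded that the transition state should come early, with the forming bond long.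

So how long is that bond at the saddle point? The optimised structure there has C3-C6 measuring 2.32 Å at the transition state, beside C3-C4 of length 1.35 Å at the saddle. On the forming bond: the forecast of 2.34 Å for C3-C6 came out 0.02 Å too long. Now put the other two pictures next to it. The reactant shows C3-C4 measuring 1.32 Å at the reactant end of the path. The product shows a C3-C6 separation of 1.51 Å at the path's product end and C3-C4 measuring 1.48 Å at the product end of the path.

What is the barrier, then? For the energies, note this: the scale is gas-phase free energy (298 K and 1 atm, Grimme's treatment of low modes), from the minimum at the start of the path. A neural network potential named OrbMol v2 supplied both energies and geometries. The calculation gives this step a barrier of 6.5 kcal/mol. The blind guess of 8.0 kcal/mol for the barrier ended up 1.5 kcal/mol too high. And where does the step finish? The two sides stand apart by a -37.8 kcal/mol reaction energy between the path's two minima. One starting conformer underlies the barrier. The potential approximates ωB97M-V in def2-TZVPD.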